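`CCOC(=O)/[C:9]([CH:2]=[CH2:7])=[CH:10]/[CH:1]=[CH:5]\[CH3:4]>>CCOC(=O)[C:9](=[CH:2]/[CH3:7])/[CH:10]=[CH:1]\[CH:5]=[CH2:4]`

`Fc1ccc(/[C:9]([CH:2]=[CH2:7])=[CH:10]/[CH:1]=[CH:5]\[CH3:4])cc1>>Fc1ccc([C:9](=[CH:2]/[CH3:7])/[CH:10]=[CH:1]\[CH:5]=[CH2:4])cc1`

Each of the two reactions drawn here, read from left to right, is a [1,7]-sigmatropic hydrogen shift.

The two structures differ at one position: the group on C9 is an ethoxycarbonyl group in the ethoxycarbonyl member and a 4-fluorophenyl ring in the 4-fluorophenyl member. Each reactant is an open chain of seven carbons with three conjugated double bonds, running C7, C2, C9, C10, C1, C5, C4, where C7 is a terminal methylene carbon and C4 a methyl carbon. In both reactions H4 passes from one end of the chain to the other: the H4-C4 bond breaks and the H4-C7 bond forms. The double bonds of the chain shift by one position. C2-C7, C10-C9 and C5-C1 each drops to a single bond. C9-C2, C1-C10 and C4-C5 each rises to a double bond. The varied group stands on C9, an inner carbon of the chain, and H4 is bonded to C9 in neither structure. C2 stands between C9 and C7; C10, C1 and C5 stand between C9 and C4. Each product is again an open chain of seven carbons with three conjugated double bonds, with C7 now the methyl carbon and C4 the terminal methylene carbon.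

The kind of energy and the level stay the same throughout: electronic energy, at B3LYP-D3(BJ)/def2-SVP; the two barriers have the same kind of zero: the reactant at its lowest located minimum; which barrier is the lower is said only for gaps over 1.0 kcal/mol; each structure is the one optimised in the gas phase, with the solvent model added by a single-point calculation. In the gas phase one finds a barrier of 20.7 kcal/mol for the ethoxycarbonyl member and of 21.8 kcal/mol for the 4-fluorophenyl member; the gap is 1.1 kcal/mol, and the lower barrier is the ethoxycarbonyl member's. For the ethoxycarbonyl member the barrier in a conductor-like polarizable continuum model of acetonitrile is 21.1 kcal/mol, for the 4-fluorophenyl member it is 22.2 kcal/mol; the gap is 1.1 kcal/mol, and the lower barrier is the ethoxycarbonyl member's. Set against the gas phase, the conductor-like model of acetonitrile moves the ethoxycarbonyl member's barrier by +0.4 kcal/mol and the 4-fluorophenyl member's by +0.4 kcal/mol; the gap, the 4-fluorophenyl member's barrier less the ethoxycarbonyl member's, stays at +1.1 kcal/mol: unchanged to the tenth. For the 164 pairs counted in this class, which 66 reactions make up, a single barrier moves by a median of 0.5 kcal/mol, the gap of a pair by a median of 0.1 kcal/mol, signs left aside; eight of ten gaps stay within 0.5 kcal/mol; counted over the 102 pairs whose gap is called in the gas phase: the same order in the conductor-like model of acetonitrile in 95, the other order in none, too close to call in 7; the count takes in this pair too. Where a further pair of the class comes in, the gap in the gas phase stands for the gap in the conductor-like model of acetonitrile, give or take 0.5 kcal/mol in eight cases of ten; the barriers themselves move at least twice as far: 0.5 kcal/mol in the median against 0.1 kcal/mol; the 0.5 kcal/mol comes from the spread of the gaps' moves and says nothing of the error of the continuum model. Worked on this pair: a move of 0.0 kcal/mol, within the allowance of 0.5 kcal/mol; the order of the two holds, with the ethoxycarbonyl member the lower in the gas phase as in the conductor-like model of acetonitrile.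

How often such an estimate holds was counted on some computed cases of the class; for further cases it may hold less often.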